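The bonds to make and break can be read, by their atom labels, from this scheme: `c1ccc([N-:3][N+:7]#[CH:5])cc1.CS(=O)(=O)[C:1]#[N:4]>>CS(=O)(=O)[c:1]1[n:3](-c2ccccc2)[n:7][cH:5][n:4]1`. The step drawn here, read from left to right, is a 1,3-dipolar cycloaddition of a nitrile imine to a nitrile.

The left side holds two small molecules. The nitrile imine is `[CH:5]#[N+:7][N-:3]c1ccccc1`, a chain of three reacting atoms. N3 carries the formal negative charge and a phenyl ring, N7 carries the formal positive charge, and C5 is triply bonded to N7 and carries one hydrogen. The nitrile is `CS(=O)(=O)[C:1]#[N:4]`, methanesulfonyl cyanide. Its C1 is triply bonded to N4 and is joined to the sulfur of a methylsulfonyl group, whose sulfur also holds two oxygens and a methyl group.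

The right side holds a single molecule, `CS(=O)(=O)c1ncnn1-c1ccccc1`. It is a triazole, a five-membered ring of three nitrogens and two carbons.

Two bonds are new on the product side. C5-N4 joins the hydrogen-bearing carbon of the nitrile imine to the nitrogen of the nitrile. N3-C1 joins the phenyl-bearing nitrogen to the carbon of the nitrile. No bond is gone outright. C5-N7 drops to a double bond, and N4-C1 drops to a double bond. The formal charges on N3 and N7 are absent from the product as drawn. The methylsulfonyl group on C1 now stands on the ring atom next to the phenyl-bearing N3.

Only the level of the energy changes: the geometries are those of B3LYP-D3(BJ)/def2-SVP; each reaction energy is taken between the separate, relaxed molecules of the two sides; all energies are electronic energies in the gas phase. The reaction energy of this step is -83.7 kcal/mol at B3LYP/def2-SVP, -91.9 kcal/mol at B3LYP-D3(BJ)/def2-SVP: the reaction energy shifts by -8.2 kcal/mol. For this class (63 counted steps), shifts run from -7.2 kcal/mol to -4.5 kcal/mol in eight cases of ten, with a median of -6.2 kcal/mol; among those counted, this step lies under that span. With a further step of this class in hand, the class's rule gives its reaction energy at B3LYP-D3(BJ)/def2-SVP as the one at B3LYP/def2-SVP less 6.2 kcal/mol, with a margin of 1.7 kcal/mol (how far the span above reaches from its median); that margin is on the change of level alone. This step by the rule: -83.7 kcal/mol less 6.2 kcal/mol comes to -89.9 kcal/mol, against -91.9 kcal/mol at B3LYP-D3(BJ)/def2-SVP; 2.0 kcal/mol apart, outside the margin.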